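In `C[CH:3]=[N+:7]=[N-:4].CS[C:5]#[C:8]C>>CS[C:5]1=[C:8](C)[C@@H:3](C)[N:7]=[N:4]1`, a methyl group and a hydrogen sit on C3, which is bonded to N7, and N4 is the terminal nitrogen. On the alkyne, C5 bears the methylthio group and C8 bears a methyl group. Two bonds form, C3-C8 and N4-C5. C3-N7 drops to a single bond, and C8-C5 drops to a double bond. The drawn product contains a five-membered ring. As drawn, from left to right, this step is a 1,3-dipolar cycloaddition of a diazo compound to an alkyne.

The forecaster reasoned that the alkyne carried no strongly withdrawing group. It expected some polarization help from the methylthio group on C5. The forecaster expected mild hindrance from the methyl groups on C3 and C8. It thought the barrier would be somewhat above that of the unsubstituted parent pair. The forecaster reasoned that two pi bonds would be traded for two sigma bonds. It expected the diazo group to give up its dipolar character. The reaction energy should be favourable on both counts.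

Turning to the calculation, unless something else is named, an energy here is an electronic energy at ωB97M-V/def2-TZVP on geometries from B3LYP-D3(BJ)/def2-SVP in the gas phase and a barrier is counted from the separated molecules. The saddle point then stands at a barrier that comes to 14.4 kcal/mol above the separated molecules, in electronic energy at ωB97M-V/def2-TZVP//B3LYP-D3(BJ)/def2-SVP in the gas phase. The blind forecast of 21.0 kcal/mol for the barrier in electronic energy above the separated molecules at ωB97M-V/def2-TZVP//B3LYP-D3(BJ)/def2-SVP in the gas phase lies 6.6 kcal/mol over the calculated value.

A second starting point yields a barrier that comes to 18.3 kcal/mol above the complex of the two partners, in electronic energy at ωB97M-V/def2-TZVP//B3LYP-D3(BJ)/def2-SVP in the gas phase. Counted from the complex of the two partners the barrier in electronic energy at B3LYP-D3(BJ)/def2-SVP in the gas phase is 5.6 kcal/mol higher than counted from the separated molecules. One caution: in a basis of this size each partner borrows the other's basis functions once the two are close, which lowers the complex and the transition state by a few kcal/mol against the separated molecules (basis-set superposition).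

The level of theory is the next thing to vary. Level after level on the same structures (the saddle point and the minima on both sides, from B3LYP-D3(BJ)/def2-SVP), the barrier in electronic energy above the separated molecules in the gas phase reads 11.4 kcal/mol at B3LYP-D3(BJ)/def2-SVP, 17.0 kcal/mol at B3LYP/6-31G(d), 14.0 kcal/mol at M06-2X/6-311+G(d,p), 16.7 kcal/mol at ωB97X-D/def2-TZVP and 14.4 kcal/mol at ωB97M-V/def2-TZVP. Taking the levels in turn, from B3LYP-D3(BJ)/def2-SVP to B3LYP/6-31G(d)//B3LYP-D3(BJ)/def2-SVP the barrier, counted from the separated molecules, rises by 5.6 kcal/mol; both barriers are in electronic energy in the gas phase. Next, from B3LYP-D3(BJ)/def2-SVP to M06-2X/6-311+G(d,p)//B3LYP-D3(BJ)/def2-SVP the barrier, counted from the separated molecules, rises by 2.6 kcal/mol; both barriers are in electronic energy in the gas phase. Finally, from B3LYP-D3(BJ)/def2-SVP to ωB97X-D/def2-TZVP//B3LYP-D3(BJ)/def2-SVP the barrier, counted from the separated molecules, rises by 5.3 kcal/mol; both barriers are in electronic energy in the gas phase.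

The step leads to the ring `CSC1=C(C)[C@@H](C)N=N1`. The calculation finds a reaction energy that comes to -58.5 kcal/mol between the separate, relaxed molecules of the two sides, in electronic energy at ωB97M-V/def2-TZVP//B3LYP-D3(BJ)/def2-SVP in the gas phase. On the overall energy change, the blind forecast of -50.0 kcal/mol for the reaction energy in electronic energy between the separate, relaxed molecules of the two sides at ωB97M-V/def2-TZVP//B3LYP-D3(BJ)/def2-SVP in the gas phase lies 8.5 kcal/mol over the calculated value. The path has a reaction energy that comes to -51.0 kcal/mol between the minima at the two ends of the path, in electronic energy at ωB97M-V/def2-TZVP//B3LYP-D3(BJ)/def2-SVP in the gas phase. The geometry's level yields a reaction energy that comes to -46.2 kcal/mol between the minima at the two ends of the path, in electronic energy at B3LYP-D3(BJ)/def2-SVP in the gas phase.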